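`N#[C:2][NH:8]N[CH:5]=[O:6]`

Let us start with the bonds. N8-C5 forms and C2-O6 forms, while N8-C2 breaks. C5-O6 drops to a single bond. We write the step out as `N#[C:2][NH:8]N[CH:5]=[O:6]>>N#[C:2][O:6][CH:5]1N[NH:8]1`. In the reactant `N#[C:2][NH:8]N[CH:5]=[O:6]` the cyano carbon C2 hangs on N8, N8 is joined to the second nitrogen, and that nitrogen carries the formyl carbon C5 with its oxygen O6. In the product `N#[C:2][O:6][CH:5]1N[NH:8]1` the cyano group has moved from nitrogen to oxygen, and C5, N8 and the unlabelled nitrogen make a three-membered ring.

At the saddle point the reacting atoms C2, N8, C5 and O6 form a ring of four atoms. The cyano carbon lets go of N8 and takes hold of O6, and N8 closes onto C5, all in the same step.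

The structures of the saddle point and of the minima on both sides were optimised at B3LYP-D3(BJ)/def2-SVP, and every other level is a single point on those structures. What do we want to know? How high is the barrier at the level of the geometries? What do the other levels give for it? And what does the product cost against the reactant?

We fix our convention before any energy goes on the board: unless something else is named, an energy here is an electronic energy at B3LYP-D3(BJ)/def2-SVP in the gas phase, and a barrier is counted from the minimum at the reactant end of the path.

For the climb to the four-membered saddle point we write down that keeping the structures of the saddle point and of the minima on both sides as B3LYP-D3(BJ)/def2-SVP gave them, the barrier in electronic energy above the minimum at the reactant end of the path in the gas phase is 88.6 kcal/mol at B3LYP-D3(BJ)/def2-SVP, 89.2 kcal/mol at B3LYP/def2-SVP and 81.5 kcal/mol at M06-2X/def2-TZVP.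

Now the reaction energies, in the same order of levels. The level of the geometries gives a reaction energy of 42.0 kcal/mol in electronic energy between the minima at the two ends of the path at B3LYP-D3(BJ)/def2-SVP in the gas phase. Next on the board comes a reaction energy of 42.2 kcal/mol in electronic energy between the minima at the two ends of the path at B3LYP/def2-SVP//B3LYP-D3(BJ)/def2-SVP in the gas phase. The third entry is a reaction energy of 32.2 kcal/mol in electronic energy between the minima at the two ends of the path at M06-2X/def2-TZVP//B3LYP-D3(BJ)/def2-SVP in the gas phase.

That leaves the shifts of the barrier against the level of the geometries. For the second level, in electronic energy in the gas phase, the change from B3LYP-D3(BJ)/def2-SVP to B3LYP/def2-SVP//B3LYP-D3(BJ)/def2-SVP moves the barrier, counted from the minimum at the reactant end of the path, by 0.6 kcal/mol, which counts as about the same. For the third level, in electronic energy in the gas phase, the change from B3LYP-D3(BJ)/def2-SVP to M06-2X/def2-TZVP//B3LYP-D3(BJ)/def2-SVP lowers the barrier, counted from the minimum at the reactant end of the path, by 7.1 kcal/mol.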